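`FC(F)(F)[C:6]1=[C:2](C(F)(F)F)[C@@:8]2(c3ccoc3)O[C@@H:1]1[CH:9]=[CH:7]2`

Trifluoromethyl groups sit on C2 and C6, a furan ring sits on C8, and C1, C7 and C9 each carry one hydrogen in the step `FC(F)(F)[C:6]1=[C:2](C(F)(F)F)[C@@:8]2(c3ccoc3)O[C@@H:1]1[CH:9]=[CH:7]2>>FC(F)(F)[C:6]#[C:2]C(F)(F)F.c1cc(-[c:8]2o[cH:1][cH:9][cH:7]2)co1`. As drawn, from left to right, this step is a retro-Diels-Alder loss of an alkyne from a 7-oxanorbornadiene to a furan. The reactant, `FC(F)(F)[C:6]1=[C:2](C(F)(F)F)[C@:8]2(c3ccoc3)[CH:7]=[CH:9][C@H:1]1O2`, is one bicyclic molecule: a six-membered carbon ring made up of C1, C6, C2, C8, C7 and C9, spanned by an oxygen bridge from C1 to C8. Its two carbon-carbon double bonds are C6-C2 and C7-C9. The furan ring on C8 is attached through a carbon that is not next to that ring's own oxygen. The product side holds two molecules. One is `FC(F)(F)[C:6]#[C:2]C(F)(F)F`, the alkyne whose triple bond joins C6 and C2. The other is `[cH:9]1[cH:1]o[c:8](-c2ccoc2)[cH:7]1`, two furan rings linked by a single carbon-carbon bond. The new ring of that pair is five-membered and consists of C8, C7, C9, C1 and the bridge oxygen. Two bonds break, C8-C2 and C1-C6, and those are the two links between the alkyne carbons and the rest of the reactant. No bond forms between atoms that stand apart in the reactant. C6-C2 rises to a triple bond. C8-C7 and C9-C1 each rise to a double bond, and C7-C9 drops to a single bond. The link between the two furan rings stands on C8, a carbon next to the oxygen of the new ring, and C1, the other carbon next to that oxygen, carries its hydrogen. The two reaction energies told here are taken between the separate, relaxed molecules of the two sides, as the product side's energy less the reactant side's; energies, geometries and harmonic frequencies alike come from B3LYP-D3(BJ)/def2-SVP, gas phase; the class is one in which one molecule becomes two; 298.15 K, every species an ideal gas at 1 atm. This step's reaction energy is 20.2 kcal/mol in electronic energy and 3.3 kcal/mol in free energy: a correction of -16.9 kcal/mol. By itself the entropy term is -15.3 kcal/mol: each of the two products has translation and rotation of its own, where the one reactant had a single share; beside the entropy term stands -1.6 kcal/mol of zero-point energy and thermal enthalpy. Whatever the class, over 8,144 computed steps in which one molecule becomes two, the largest with 24 non-hydrogen atoms, the middle one of the corrections is -15.1 kcal/mol; four in five stay between -17.1 kcal/mol and -13.3 kcal/mol; without a class to go by, the estimate is the electronic reaction energy less 15.1 kcal/mol, give or take 2.0 kcal/mol. That margin comes from the steps counted, most of which lose a small molecule, and does not hold for every class: many steps that split a molecule take off about 18 kcal/mol. Among 242 counted steps of this class the median correction is -15.6 kcal/mol; -17.3 kcal/mol to -14.8 kcal/mol holds four in five; this step lies inside that range. The class's rule gives a further step's reaction energy in free energy as its electronic reaction energy less 15.6 kcal/mol, give or take 1.7 kcal/mol, as far as that range reaches from the median; neither margin says how accurate a reaction energy is at this level: each measures the spread of the correction. Here the rule by the count of molecules yields 5.1 kcal/mol and the calculation 3.3 kcal/mol: a gap of 1.8 kcal/mol, inside that rule's margin of 2.0 kcal/mol. By the class's median, 20.2 kcal/mol less 15.6 kcal/mol, the estimate for this step is 4.6 kcal/mol: a gap of 1.3 kcal/mol to the computed 3.3 kcal/mol, inside the class's margin of 1.7 kcal/mol; here the class's rule comes nearer.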